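I start from the drawing: `O=[c:3]1[o:7][c:5](-c2cccc(-c3ccncc3)c2)[n:1][s:2]1>>O=[C:3]=[O:7].c1cc(-c2ccncc2)cc([C:5]#[N+:1][S-:2])c1`. The forecaster thought the five-membered ring would split into two molecules. The step drawn here, read from left to right, is a loss of carbon dioxide from a 1,3,4-oxathiazol-2-one to a nitrile sulfide.

I read the ring for myself. It has five atoms: S2, C3, O7, C5 and N1. C3 carries the exocyclic oxygen. C5 carries the aryl ring with its pyridyl arm. N1 links C5 to S2. Two bonds break: C5-O7 and S2-C3. C3 and O7 leave with the exocyclic oxygen as carbon dioxide. C5, N1 and S2 stay on the aryl ring as the nitrile sulfide. The drawing marks no new bond between separate atoms.

What about the cost? The forecaster reasoned that the whole cost would lie in breaking two sigma bonds. It thought the growing carbon-oxygen double bond and the emerging carbon-nitrogen triple bond would pay back only part of that cost. It judged that a step releasing so stable a small molecule would be thermally accessible but would need real heating. The forecaster guessed one figure for the barrier from that.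

What about the shape of the saddle point? The forecaster reasoned that the two ring bonds should break out of unison. It thought S2-C3 would be the weaker and more polarizable bond. The forecaster argued that sulfur would readily carry the developing negative charge, so S2-C3 should be stretched a long way toward rupture. The forecaster expected C5-O7 to stay reinforced by conjugation with the aryl ring and the ring nitrogen and to be only moderately stretched. The forecaster pictured one length for each bond. It reasoned that one bond would be largely gone while the other would be only partly broken. It concluded that the transition state would be central, neither clearly early nor clearly late.

I have each guess noted. Now I go to the calculation, and I begin with the energy. Energies are given in electronic energy at ωB97M-V/def2-TZVP//B3LYP-D3(BJ)/def2-SVP in the gas phase, unless something else is named, and a barrier is counted from the reactant at its lowest located minimum. For the step as a whole, the calculation arrives at a reaction energy in electronic energy between the separate, relaxed molecules of the two sides at ωB97M-V/def2-TZVP//B3LYP-D3(BJ)/def2-SVP in the gas phase that comes to 22.3 kcal/mol. Now the climb itself. Keeping the structures of the saddle point and of the minima on both sides as B3LYP-D3(BJ)/def2-SVP gave them, the barrier in electronic energy above the reactant at its lowest located minimum in the gas phase is 34.1 kcal/mol at B3LYP-D3(BJ)/def2-SVP, 34.8 kcal/mol at B3LYP/6-31G(d), 33.5 kcal/mol at B3LYP-D3(BJ)/def2-TZVP, 38.5 kcal/mol at ωB97X-D/6-311+G(d,p) and 41.9 kcal/mol at ωB97M-V/def2-TZVP. The blind forecast of 33.0 kcal/mol for the barrier in electronic energy above the reactant at its lowest located minimum at ωB97M-V/def2-TZVP//B3LYP-D3(BJ)/def2-SVP in the gas phase lies 8.9 kcal/mol under the calculated value.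

Next I ask about the medium. Going from the gas phase to the SMD (solvation model based on density) continuum model of acetonitrile at B3LYP-D3(BJ)/def2-SVP, in electronic energy, lowers the barrier, counted from the reactant at its lowest located minimum, by 1.6 kcal/mol. I try the other medium as well. Going from the gas phase to the SMD (solvation model based on density) continuum model of toluene at B3LYP-D3(BJ)/def2-SVP, in electronic energy, moves the barrier, counted from the reactant at its lowest located minimum, by 0.9 kcal/mol, which counts as about the same.

The energy is done. I move to the geometry and take one bond at a time. I start with the carbon-oxygen bond of the ring. The optimised ring has C5-O7 at 1.37 Å at the reactant end of the path. The saddle point has C5-O7 at 2.05 Å at the transition state. The forecast of 1.85 Å for C5-O7 is 0.20 Å shorter than the calculated value.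

Now the sulfur-carbon bond. The optimised ring has S2-C3 at 1.79 Å at the reactant end of the path. At the saddle point the structure shows S2-C3 at 2.20 Å at the transition state. The forecast of 2.45 Å for S2-C3 is 0.25 Å longer than the calculated value.

How far has each bond come by that point? By bond order is meant the Wiberg bond order in the IAO basis, by charge the IAO charge, at B3LYP-D3(BJ)/def2-SVP. The two breaking bonds show a C5-O7 bond order of 0.27 at the transition state and an S2-C3 bond order of 0.52. Inside the two departing fragments I find a C5-N1 bond order of 2.22 and a C3-O7 bond order of 1.54. As progress, C5-O7 stands at 74% of its change in bond order, and S2-C3 stands at 50% of its change in bond order. The blind forecast that S2-C3 would break ahead of C5-O7 does not hold: C5-O7 is further along. On the route, the path runs in one stage. I take the two ring bonds as a pair: on average the two breaking bonds stand at 62% of their change in bond order at the transition state. The blind forecast that the transition state would be central does not hold: this is a late transition state.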